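`C[C@@]1(S(C)(=O)=O)C[C@H:1]2[C:7](=O)[O:8][C@@H:9]1[CH:3]=[CH:4]2>>O=[C:7]=[O:8].C[C@@]1(S(C)(=O)=O)C[CH:1]=[CH:4][CH:3]=[CH:9]1`

`CC1(C)C[C@H:1]2[C:7](=O)[O:8][C@@H:9]1[CH:3]=[CH:4]2>>O=[C:7]=[O:8].CC1(C)C[CH:1]=[CH:4][CH:3]=[CH:9]1`

The pair shown is made of two reactions of a single class: each time, from left to right as drawn, a retro-Diels-Alder loss of carbon dioxide from the bicyclic adduct of a 2-pyrone and an alkene.

One group is swapped between the two structures: the methylsulfonyl group of the methylsulfonyl member is a methyl group in the methyl member. The left-hand side of each reaction holds one molecule, a bicyclic adduct in which C7 and O8 form a bridge between C1 and C9. The right-hand side holds two molecules: carbon dioxide and a six-membered carbon ring with two double bonds. Both members change the same bonds. C1-C7 breaks and C9-O8 breaks, and that bridge is gone from the ring. C1-C4 rises to a double bond, and C3-C9 rises to a double bond. C4-C3 drops to a single bond. O8-C7 rises to a double bond, which gives carbon dioxide its second one. The swapped group sits on an unlabelled ring carbon bonded directly to C9, and a methylene carbon lies between that ring carbon and C1. On the left-hand side it therefore stands next to C9. On the right-hand side it stands on the same carbon, next to C9, now an end of the C3-C9 double bond.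

A difference of 1.0 kcal/mol or less is too close to call; above that, the lower reaction energy is the more negative or less positive one; right-hand side less left-hand side, taken between the separate, relaxed molecules of the two sides: that is either member's reaction energy; reactants and products keep the structures optimised at B3LYP-D3(BJ)/def2-SVP, at whichever level their energy is computed; gas phase and electronic energy are common to the four reaction energies. At B3LYP-D3(BJ)/def2-SVP the reaction energy of the methylsulfonyl member is -7.9 kcal/mol and that of the methyl member -3.0 kcal/mol; the two differ by 4.9 kcal/mol, with the methylsulfonyl member the lower. The methylsulfonyl member's reaction energy at ωB97M-V/def2-TZVP amounts to -5.8 kcal/mol, the methyl member's to -1.6 kcal/mol, so that the methylsulfonyl member lies 4.2 kcal/mol lower. The methyl member's reaction energy less the methylsulfonyl member's equals the energy of an exchange on paper, in which the methyl member's reaction runs forwards and the methylsulfonyl member's backwards. The methylsulfonyl member's reaction energy shifts by +2.1 kcal/mol between B3LYP-D3(BJ)/def2-SVP and ωB97M-V/def2-TZVP; the methyl member's shifts by +1.4 kcal/mol; that takes the difference from +4.9 kcal/mol to +4.2 kcal/mol: a change of 0.7 kcal/mol. Within the class (115 counted pairs from 117 reactions), a reaction energy shifts by 1.4 kcal/mol in the median, a difference by 0.4 kcal/mol (sizes only); eight in ten differences change by 0.7 kcal/mol at most; of 53 pairs with a lower member at B3LYP-D3(BJ)/def2-SVP, that member is still the lower at ωB97M-V/def2-TZVP in 46, the other one in none, and the call is too close in 7; the pairs counted for the class include this pair. Given a further pair from this class, take the difference at ωB97M-V/def2-TZVP to be its value at B3LYP-D3(BJ)/def2-SVP: within 0.7 kcal/mol of that value eight times out of ten; of the 53 ranked pairs the ranking survives in 46; a difference changes by 0.4 kcal/mol in the median, a reaction energy on its own shifts by 1.4 kcal/mol: at least twice as much; the counts compare one setting with the other and give no verdict on either level. Carried over unchanged, this pair's difference would be off by 0.7 kcal/mol, within the 0.7 kcal/mol allowed; and the methylsulfonyl member keeps the lower reaction energy from B3LYP-D3(BJ)/def2-SVP to ωB97M-V/def2-TZVP.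

How often such an estimate holds was counted on some computed cases of the class; for further cases it may hold less often.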